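A: The step as drawn is `c1ccc(O)cc1[C@@H]1NC(=O)NC([C:7]#[CH:6])=C1C(OCC1CCCCC1)=O.c1cc(F)ccc1C[N:2]=[N+:4]=[N-:5]>>N1C([c:7]2[cH:6][n:2]([n:4][n:5]2)Cc2ccc(cc2)F)=C(C(OCC2CCCCC2)=O)[C@H](c2cccc(O)c2)NC1=O`

B: What can be read off the drawing?

A: The substrate carries a terminal alkyne. C6 bears the hydrogen, and C7 is joined to a ring carbon. That ring has six members, two of them nitrogens, and it carries the ester group on its double bond. The fluorobenzyl azide offers a chain of three nitrogens: N2 carries the fluorobenzyl group, N4 stands in the middle and N5 at the end.

B: And which bonds are new in the product?

A: C6-N2 forms and C7-N5 forms. The reaction is a cycloaddition of an azide to a terminal alkyne that gives the 1,4-triazole.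

B: What would somebody conclude from the structures?

A: The forecaster was shown the structures, the changing bonds, the method and the questions, and no number. The forecaster reasoned that the barrier would be mostly the cost of distorting both partners, above all of bending the linear azide.

B: Does the ring on the alkyne enter into it?

A: The forecaster judged that conjugation with the ring alkene should help the transition state slightly, but it reasoned that the alkyne would not be activated as by a directly attached acceptor. It expected a barrier close to that of simple unactivated alkynes.

B: And the two forming bonds?

A: The forecaster thought that C6 could accept N2 readily as the terminal carbon and the beta position of the conjugated system. Against that, the forecaster argued that the slim end nitrogen N5 should run slightly ahead. It concluded that these effects would nearly cancel and that C6-N2 would be marginally the longer bond.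

B: Then to the numbers. What stands behind them?

A: The energies and structures were obtained with OrbMol v2, a neural network potential. The potential approximates ωB97M-V with def2-TZVPD. A small network taught on related steps at the potential's target DFT level corrected geometries and energies alike. Barriers count from the complex of the two partners, in gas-phase electronic energy.

B: How high is the barrier?

A: The computation yields a barrier of 21.2 kcal/mol. The blind guess of 21.0 kcal/mol for the barrier turned out 0.2 kcal/mol too low. The barrier is counted from a single conformer and arrangement of the partners, and a lower one may exist.

B: What lies on the far side of it?

A: For the overall step, the figure is a reaction energy that comes to -73.8 kcal/mol between the minima at either end. The product side has C6-N2 measuring 1.34 Å at the product end and C7-N5 measuring 1.37 Å at the product end.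

B: Now the saddle point. What of the bonds that lose order?

A: Charges and Wiberg bond orders come from GFN2-xTB. The transition state shows a C6-C7 bond order of 2.53 in the transition structure, an N2-N4 bond order of 1.47 and an N4-N5 bond order of 2.12.

B: And the bond to C6?

A: The computed structure shows a C6-N2 bond order of 0.28, with C6-N2 at 2.08 Å in the transition state. The guess of 2.20 Å for C6-N2 turned out 0.12 Å too long.

B: And the bond to C7?

A: The same structure has a C7-N5 bond order of 0.21, with a C7-N5 separation of 2.22 Å at the transition state. The forecast of 2.16 Å for C7-N5 ended up 0.06 Å too short. The guess that C6-N2 would be the longer forming bond did not hold, as it is the shorter of the two.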